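Oxazol-2-yl member: `Fc1c(F)c(F)c([C:6]#[N+:3][CH2-:4])c(F)c1F.c1coc([C:5]#[N:2])n1>>Fc1c(F)c(F)c([C:6]2=[N:3][CH2:4][N:2]=[C:5]2c2ncco2)c(F)c1F`

3,5-difluorophenyl member: `Fc1c(F)c(F)c([C:6]#[N+:3][CH2-:4])c(F)c1F.Fc1cc(F)cc([C:5]#[N:2])c1>>Fc1cc(F)cc([C:5]2=[N:2][CH2:4][N:3]=[C:6]2c2c(F)c(F)c(F)c(F)c2F)c1`

Taken from left to right as drawn, each of the two reactions is a 1,3-dipolar cycloaddition of a nitrile ylide to a cyano group.

One change separates the two structures: the group on C5 is an oxazol-2-yl ring in the oxazol-2-yl member and a 3,5-difluorophenyl ring in the 3,5-difluorophenyl member. Left-hand side, both members: two separate molecules. One is the same nitrile ylide each time, with a pentafluorophenyl ring on C6, the formal positive charge on N3 and the formal negative charge on the methylene end C4. The other is the nitrile that carries the changed group, its cyano group made up of C5 and N2. Right-hand side, both members: one molecule, built around a five-membered ring of three carbons and two nitrogens, with no formal charges.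

New on the right: C6-C5 and C4-N2. C5-N2 is a triple bond on the left and a double bond on the right. The ylide's carbon-nitrogen triple bond is likewise a double bond on the right. No bond is cut outright.

Position of the changed group: directly on C5 on both sides, so on an atom whose bonds change. C5 is the cyano carbon on the left and a ring carbon on the right. In the oxazol-2-yl member, the ring carbon attached to C5 has the ring oxygen and the ring nitrogen as neighbours. In the 3,5-difluorophenyl member, the ring carbon attached to C5 has two ring carbons as neighbours, and each fluorine is meta to it.

Only the kind of energy changes; level and medium stay B3LYP-D3(BJ)/def2-SVP and the gas phase; for both members the reaction energy is taken between the separate, relaxed molecules of the two sides, right-hand side less left-hand side; the same structures, optimised at B3LYP-D3(BJ)/def2-SVP, are used for both kinds of energy, and the harmonic frequencies come from that level; a difference of 1.0 kcal/mol or less is too close to call; above that, the lower reaction energy is the more negative or less positive one; each free energy is that of ideal gases at 1 atm and 298.15 K; two molecules end as one in both reactions: translation and rotation are given up for vibration, a loss of entropy that the free energy counts and the electronic energy does not.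

For the reaction energy in electronic energy the calculation returns -66.7 kcal/mol for the oxazol-2-yl member and -62.0 kcal/mol for the 3,5-difluorophenyl member: a difference of 4.7 kcal/mol, and the oxazol-2-yl member lies lower.

The oxazol-2-yl member has a reaction energy of -47.6 kcal/mol in free energy, the 3,5-difluorophenyl member one of -43.2 kcal/mol; the two differ by 4.4 kcal/mol, with the oxazol-2-yl member the lower.

Subtracting the oxazol-2-yl member's reaction energy from the 3,5-difluorophenyl member's gives the energy of a formal exchange: the 3,5-difluorophenyl member's reaction forwards, the oxazol-2-yl member's backwards.

The oxazol-2-yl member's reaction energy shifts by +19.1 kcal/mol between electronic energy and free energy; the 3,5-difluorophenyl member's shifts by +18.8 kcal/mol: the difference goes from +4.7 kcal/mol to +4.4 kcal/mol, a change of 0.3 kcal/mol.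

From 36 reactions of this class 42 pairs were formed and counted: 0.6 kcal/mol is the median size of a difference's change, 18.7 kcal/mol that of a reaction energy's shift; in eight pairs out of ten the change is 1.3 kcal/mol or less; ranking is possible in electronic energy for 28 pairs: in free energy the ranking comes out the same in 25, opposite in 1, too close to call in 2; this pair was itself counted for the class.

Given a further pair from this class, estimate the difference in free energy by the one in electronic energy; eight times out of ten the two lie within 1.3 kcal/mol; in 25 of the 28 ranked pairs the lower member stays the same; single reaction energies are shifted at least twice as much, 18.7 kcal/mol against 0.6 kcal/mol in the median; the counts compare one setting with the other and give no verdict on the harmonic treatment.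

Carried over unchanged, this pair's difference would be off by 0.3 kcal/mol, within the 1.3 kcal/mol allowed; and the oxazol-2-yl member keeps the lower reaction energy from electronic energy to free energy.

How often such an estimate holds was counted on some computed cases of the class; for further cases it may hold less often.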